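How high is the barrier for this step? We put the drawing on the board and start there: `[Pd+:1]<-1<-2(<-[CH2:5]=[CH:6]1C#N)(<-[P:4](CC[P:3]2(C(C)C)C(C)C)(C(C)C)C(C)C)[c:2]1ccccc1N1CCN(CC1)Cc1c(c(=O)cc(o1)CCl)O>>[Pd+:1]<-1<-2(<-[P:3](C(C)C)(CC[P:4]2(C(C)C)C(C)C)C(C)C)[C@H:6](C#N)[CH2:5][c:2]21c(cccc2)N1CCN(CC1)Cc1oc(cc(=O)c1O)CCl`. The source of both energies and geometries is OrbMol v2, which is a neural network potential. We read outward from the metal, a palladium centre held by P3 and P4 in a chelate ring. At the start Pd1 holds bis(diisopropylphosphino)ethane. Also on Pd1 sit the aryl ring through C2 and the alkene C5-C6, with a nitrile on C6. What happens here is the shift of an aryl carbon from cationic palladium to a bound alkene. The aryl ring carries a saturated nitrogen ring on the ring carbon bonded to C2, and that ring leads through a methylene to an oxygen heterocycle with a ketone, a hydroxyl and a chloromethyl group. As drawn, C2-C5 forms, Pd1-C5 breaks, Pd1-C2 loosens, Pd1-C6 becomes a σ bond and C5-C6 drops from a double to a single bond. Before we go on, we ask what the sketch leaves open. What do the marks from ligand to metal stand for? An arrow in the drawing marks a ligand atom that lends electrons to the metal, and neighbouring carbons with arrows are held side-on as one unit. What charge do we carry through the step, and is a partner ion present? The whole is a cation with one charge, treated without a counterion. Which atoms stand across the metal from one another? On Pd1, C2 lies opposite P4 at the start and C6 opposite P3 at the end; forms with the ligands rearranged were left out. How does the alkene sit before the step begins? At the start the alkene already lies in the plane of the other ligands, and the cost of turning it from an upright form is not counted. What becomes of C2 once the new bond is made? At the end C2 still fills a site on Pd1, and the drawing gives this looser hold as an arrow. With these settled, we walk along the step, beginning with the new bond. C2-C5 is 2.67 Å at the start, 2.11 Å at the transition state and 1.53 Å at the end. Next come the contacts from the metal to the carbons. Pd1-C2 passes from 2.07 Å at the start to 2.15 Å in the transition structure. Pd1-C5 measures 2.38 Å at the transition state, against 2.40 Å at the start and 2.74 Å at the end. Pd1-C6 passes from 2.18 Å in the transition state to 2.09 Å at the end. We turn to the alkene carbons themselves. At the start C6-C5 is 1.35 Å, at the transition state 1.42 Å, at the end 1.54 Å. We finish the shape with the phosphorus atoms. Pd1-P4 is 2.39 Å at the start, 2.33 Å at the saddle and 2.28 Å at the end. Pd1-P3 passes from 2.29 Å at the start to 2.32 Å in the transition state and to 2.38 Å at the end. At the start the angle P4-Pd1-P3 is 86°, at the saddle point 85°, at the end 86°. That settles the shape, and a correction comes before the energies. OrbMol v2 aims to copy ωB97M-V/def2-TZVPD; a small network taught at this level on like steps corrected the electronic energies. Now we turn to the energies on the board. Barriers count from the starting minimum, in gas-phase electronic energy, except where stated. We read a climb of 6.1 kcal/mol in electronic energy to the saddle point, and beside it a barrier that comes to 6.9 kcal/mol in free energy (298 K, one atmosphere, Grimme's treatment of low modes). The barrier rests on a single starting conformer. The step ends 22.8 kcal/mol below its start in electronic energy. Thermal terms stem from the potential without the correction. In free energy at 298 K the end lies at -21.1 kcal/mol against the start. We close with a return barrier of 28.9 kcal/mol in electronic energy.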